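`Cl[C:1]1=[CH:9]C[CH:7]=[CH:2]1.c1coc(C[CH:4]=[O:8])n1`

One group separates the two reactions: the chloro group on C1 of the ring diene gives way to a methoxycarbonyl group, and the aldehyde is unchanged. The chloro reaction is drawn as `Cl[C:1]1=[CH:9]C[CH:7]=[CH:2]1.c1coc(C[CH:4]=[O:8])n1>>Cl[C:1]1=[CH:2][C@@H:7]2C[C@H:9]1[C@H:4](Cc1ncco1)[O:8]2`, and the methoxycarbonyl member starts from the diene `COC(=O)C1=CCC=C1`.

Where does this group sit relative to the reacting atoms? Two bonds form, C9-C4 and C7-O8, and C1 belongs to neither. C1 is bonded directly to C9, so the change stands next to an atom that gains a bond. Two questions are open. Does the group alter the barrier? Does it alter the way the two new bonds form?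

The barrier has to be settled first. Unless something else is named, barriers are counted from the separated molecules and given in electronic energy, in the gas phase, at ωB97M-V/def2-TZVP//B3LYP-D3(BJ)/def2-SVP. For this pair, going from the methoxycarbonyl member to the chloro member lowers the barrier in electronic energy above the separated molecules at ωB97M-V/def2-TZVP//B3LYP-D3(BJ)/def2-SVP in the gas phase by 2.5 kcal/mol, from 18.1 kcal/mol to 15.6 kcal/mol.

A barrier alone leaves the structures open. What do the two saddle points look like? The bond orders are of Wiberg's kind, in the IAO basis, at B3LYP-D3(BJ)/def2-SVP. In each member the reacting atoms form a ring of six atoms, endo in shape, and the transition state is central in both members.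

The group stands beside C9. The bond to ask about now is C9-C4, and its length has to be read beside that of C7-O8. The methoxycarbonyl saddle point shows lengths of 1.97 Å for C9-C4 and 2.05 Å for C7-O8 at the transition state of the methoxycarbonyl member, and the chloro saddle point shows lengths of 1.95 Å for C9-C4 and 2.09 Å for C7-O8 at the transition state of the chloro member. Set side by side, the two members are about the same in the C9-C4 distance, the mean share of their change in bond order that the two forming bonds have made and the synchronicity, all at the transition state.

C7 stands two bonds from C1, through C2. Does the bond at C7 tell the two members apart? C7-O8 at the transition state of the methoxycarbonyl member, 2.05 Å, is shorter than that bond at the transition state of the chloro member, 2.09 Å.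

Which of the two new bonds has come further within each member? At the transition state of the methoxycarbonyl member, C9-C4 is further along than C7-O8, and at the transition state of the chloro member, C7-O8 is less advanced than C9-C4.

Where does the step end? In the product `Cl[C:1]1=[CH:2][C@@H:7]2C[C@H:9]1[C@H:4](Cc1ncco1)[O:8]2`, C1-C2 rises to a double bond, C9-C1, C2-C7 and C4-O8 each drop to a single bond, and C1 still carries the group. For the energy of that end point, the reaction energy in electronic energy between the separate, relaxed molecules of the two sides at ωB97M-V/def2-TZVP//B3LYP-D3(BJ)/def2-SVP in the gas phase for the methoxycarbonyl member, -15.1 kcal/mol, and that for the chloro member, -15.9 kcal/mol, are about the same.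

One check remains: how do the two barriers stand with the method that supplied the geometries? The barrier in electronic energy above the separated molecules at B3LYP-D3(BJ)/def2-SVP in the gas phase for the methoxycarbonyl member, 13.3 kcal/mol, is higher than that for the chloro member, 11.3 kcal/mol.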